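`CO[B:3](OC)[CH2:7][C:2]#[C:5]C#N.C[CH:6]=[O:1]>>CO[B:3](OC)[O:1][C@@H:6](C)[C:5](C#N)=[C:2]=[CH2:7]`

`CO[B:3](OC)[CH2:7][C:2]#[C:5]C(F)(F)F.C[CH:6]=[O:1]>>CO[B:3](OC)[O:1][C@@H:6](C)[C:5](C(F)(F)F)=[C:2]=[CH2:7]`

The pair shown is made of two reactions of a single class: each time, from left to right as drawn, a propargylboration of an aldehyde, in which the far end of the triple bond takes the carbonyl carbon over a ring of six.

Both members start from the same aldehyde, acetaldehyde, with C6 as its carbonyl carbon and O1 as its oxygen, and both carry the same boron end: B3 holds two methoxy groups and the methylene carbon C7. On the left-hand side of each reaction stand two molecules, that aldehyde and a boron compound in which C7 is joined to C2 and C2 is triply bonded to C5. On the right-hand side stands one molecule, with the boron on oxygen and C7 as the methylene end of an allene running through C2 to C5. The right-hand side has two bonds that the left-hand side lacks: C5-C6 and B3-O1. C7-B3 is gone. C2-C7 rises to a double bond, O1-C6 drops to a single bond, and C5-C2, triple on the left, is drawn double on the right. The one group that changes from member to member is the group on C5: the cyano member has a cyano group there, the trifluoromethyl member a trifluoromethyl group. On the left-hand side that group stands directly on C5, at the end of the triple bond away from C7. On the right-hand side it stands on the same atom, which now also holds C6. On both sides it sits on an atom whose bonds change, and further off from B3, O1 and C7.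

The four reaction energies are computed at B3LYP-D3(BJ)/def2-SVP for the gas phase; a difference of 1.0 kcal/mol or less is too close to call; above that, the lower reaction energy is the more negative or less positive one; one definition serves both members: right-hand side less left-hand side, taken between the separate, relaxed molecules of the two sides; the structures of reactants and products were optimised once, at B3LYP-D3(BJ)/def2-SVP, and their harmonic frequencies come from that level too; the conditions behind a free energy are an ideal gas at 1 atm for each molecule, and 298.15 K; a product that is one molecule has less free motion than the two reactants had, and only the free energy counts that loss of entropy. In electronic energy the reaction energy of the cyano member is -42.5 kcal/mol and that of the trifluoromethyl member -50.3 kcal/mol; the difference comes to 7.8 kcal/mol, and the lower value belongs to the trifluoromethyl member. In free energy the cyano member shows a reaction energy of -27.2 kcal/mol, the trifluoromethyl member one of -33.6 kcal/mol: the trifluoromethyl member is lower in reaction energy by 6.4 kcal/mol. Run the trifluoromethyl member's reaction forwards and the cyano member's backwards, on paper: the energy of that exchange is the trifluoromethyl member's reaction energy less the cyano member's. The step from electronic energy to free energy changes the reaction energy of the cyano member by +15.3 kcal/mol and that of the trifluoromethyl member by +16.7 kcal/mol; with its sign, the difference is -7.8 kcal/mol before and -6.4 kcal/mol after the change, 1.4 kcal/mol apart. For 37 counted pairs from 41 reactions of the class, this change of the kind of energy shifts a reaction energy by 16.4 kcal/mol and the difference within a pair by 1.0 kcal/mol, median sizes; in eight pairs out of ten the difference changes by at most 1.3 kcal/mol; a lower member can be named in electronic energy in 26 pairs: in free energy the same member is lower in 23, the other in none, and the call is too close in 3; this pair is one of the pairs counted for the class. Given a further pair from this class, take the difference in free energy to be its value in electronic energy: within 1.3 kcal/mol of that value eight times out of ten; the lower member stays the lower in 23 of 26 pairs that can be ranked; for a single reaction energy the median shift is 16.4 kcal/mol: at least twice a difference's 1.0 kcal/mol; the counts compare one setting with the other and give no verdict on the harmonic treatment. The rule, applied to this pair, misses by 1.4 kcal/mol, outside the 1.3 kcal/mol allowed; in electronic energy as in free energy, the lower reaction energy belongs to the trifluoromethyl member.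

How often such an estimate holds was counted on some computed cases of the class; for further cases it may hold less often.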